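Start with what is drawn. In `[H]/[N:4]=[C:3](/O)[CH3:7]` the carbon C3 carries three things: the methyl group C7, a hydroxyl group, and a double bond to N4, which itself bears one hydrogen. In the product `[H]/[O+]=[C-:3]\[NH:4][CH3:7]` the methyl group sits on N4, and C3 is left with only the oxygen and the nitrogen as neighbours, drawn with a negative formal charge next to a positively charged oxygen that still holds its hydrogen.

Reading the two drawings side by side, the methyl group moves from carbon to the neighbouring nitrogen. C7-C3 breaks. C7-N4 forms. C3-N4 drops to a single bond, and the bond from C3 to the oxygen rises to a double bond as drawn. At the saddle point the reacting atoms C3, N4 and C7 make a ring of three atoms, with the methyl carbon held between the atom it leaves and the atom it joins.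

For somebody who only wants to know whether such a methyl shift is within reach, the questions are practical. How high is the barrier? And how far does the number differ when the same saddle point and the same minima are given new energies at another level?

A word on conventions comes in here: the level is B3LYP-D3(BJ)/def2-SVP in the gas phase and the energies are given in electronic energy, unless something else is named; a barrier is counted from the minimum at the reactant end of the path.

The shifts are told ahead of the barriers. Taking the geometry's own level as the starting point, in electronic energy in the gas phase, the change from B3LYP-D3(BJ)/def2-SVP to M06-2X/def2-TZVP//B3LYP-D3(BJ)/def2-SVP lowers the barrier, counted from the minimum at the reactant end of the path, by 2.3 kcal/mol. For the other single-point level, in electronic energy in the gas phase, the change from B3LYP-D3(BJ)/def2-SVP to ωB97M-V/def2-TZVP//B3LYP-D3(BJ)/def2-SVP lowers the barrier, counted from the minimum at the reactant end of the path, by 3.3 kcal/mol.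

What does the product cost against the starting material? The geometry's own level has a reaction energy in electronic energy between the minima at the two ends of the path at B3LYP-D3(BJ)/def2-SVP in the gas phase that comes to 43.2 kcal/mol. The energy at the next level is a reaction energy in electronic energy between the minima at the two ends of the path at M06-2X/def2-TZVP//B3LYP-D3(BJ)/def2-SVP in the gas phase that comes to 42.9 kcal/mol. The third level has a reaction energy in electronic energy between the minima at the two ends of the path at ωB97M-V/def2-TZVP//B3LYP-D3(BJ)/def2-SVP in the gas phase that comes to 42.9 kcal/mol.

Now the barriers themselves, in the same order of levels: the barrier in electronic energy above the minimum at the reactant end of the path in the gas phase, always with the saddle point and the minima on both sides as optimised at B3LYP-D3(BJ)/def2-SVP, comes to 99.6 kcal/mol at B3LYP-D3(BJ)/def2-SVP, 97.2 kcal/mol at M06-2X/def2-TZVP and 96.3 kcal/mol at ωB97M-V/def2-TZVP.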